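What can I read off the structures of this step, atom by atom?

Begin with the groups that sit on the reacting atoms in the reaction as drawn: `CC(=O)[CH:9]=[N+:2]=[N-:6].O=S(=O)(c1ccc(Cl)cc1)[C:8]#[N:5]>>CC(=O)[C@@H:9]1[N:2]=[N:6][N:5]=[C:8]1S(=O)(=O)c1ccc(Cl)cc1`. The step drawn here, read from left to right, is a 1,3-dipolar cycloaddition of a diazo compound to a nitrile.

The diazo compound is `CC(=O)[CH:9]=[N+:2]=[N-:6]`. Its chain of reacting atoms runs C9, N2, N6. C9 carries one hydrogen and an acetyl group, whose carbonyl carbon is bonded directly to C9. N2 bears the formal positive charge, and N6, at the end of the chain, bears the formal negative charge. The nitrile is `O=S(=O)(c1ccc(Cl)cc1)[C:8]#[N:5]`. Its C8 is triple-bonded to N5 and carries a sulfonyl group, attached through sulfur. That sulfur holds two oxygens and a benzene ring, and the ring has a chlorine on the position opposite the sulfur. N5 stands at the end of the molecule and carries no group.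

Now take the bonds in turn. Two bonds form: C9-C8 joins the carbon end of the diazo compound to the nitrile carbon, and N6-N5 joins the two nitrogen ends. C9-N2 drops to a single bond. C8-N5 drops to a double bond. N2-N6 is drawn as a double bond on both sides of the arrow. At the transition state the reacting atoms form a ring of five atoms, and the acetyl group's carbonyl is s-cis to the C9-N2 bond.

The product holds a new ring, closed through C9, N2, N6, N5 and C8, and it is drawn without formal charges. C9 now bears its hydrogen, the acetyl group, N2 and C8, and C8 bears the sulfonyl group.

Electronic energies in the gas phase, barriers from the separated molecules; both levels on geometries from B3LYP-D3(BJ)/def2-SVP.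

-1.4 kcal/mol: by so much this step's barrier moves from M06-2X/def2-TZVP, 14.7 kcal/mol, to ωB97M-V/def2-TZVP, 13.3 kcal/mol.

Its class, 44 steps computed alike, has a median of -1.7 kcal/mol for that change, with eight of ten from -2.8 kcal/mol to -1.0 kcal/mol: this step lies inside that span.

What to allow for on a next step of this class computed alike: 1.1 kcal/mol around the barrier at M06-2X/def2-TZVP with the class's median added, as in eight of ten or more of these steps.

For this step too the sum came within the allowance: 13.0 kcal/mol, 0.3 kcal/mol from its barrier at ωB97M-V/def2-TZVP; taken as it is, the barrier at M06-2X/def2-TZVP misses that at ωB97M-V/def2-TZVP by 1.4 kcal/mol; this step is itself among the 44 steps counted.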